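The reactant side is a five-membered ring that holds two nitrogen atoms, one of them bearing a methyl group, with an exocyclic imine on one ring carbon and an exocyclic methylene on the neighbouring ring carbon. The whole change is drawn as `[H]/N=C1/[N:4]=[CH:8][N:5](C)[C:6]1=C>>[H]/N=C1/[N:4](/[CH:8]=[N:5]/C)[C:6]1=C`. In it C6-N4 forms and N5-C6 breaks, and the product side shows a three-membered ring whose nitrogen atom carries an open formamidine chain.

In e, and in the order reactant end of the path, transition state, product end, the labelled atoms bear these IAO charges, at B3LYP-D3(BJ)/def2-SVP: C6 0.05, 0.13, 0.08; N5 -0.14, -0.34, -0.29; C8 0.12, 0.13, 0.11; N4 -0.34, -0.31, -0.15. N5 is the methyl-bearing nitrogen atom, bonded in the reactant to the formamidine carbon C8 and to the ring carbon C6 that holds the methylene group; on the way to the transition state N5 has become more negative by 0.20 e: the largest such shift among the labelled atoms. Summed without regard to sign, the charge on the labelled atoms is larger at the transition state than at either end of the path.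

Bond by bond, the Wiberg order (IAO basis, at B3LYP-D3(BJ)/def2-SVP) at the reactant end of the path, the transition state, the product end: C6-N4 0.03, 0.46, 1.00; N5-C6 1.09, 0.15, 0.01; N5-C8 1.16, 1.72, 1.84; C8-N4 1.69, 1.24, 1.08. Both bonds that form or break end at C6, the methylene-bearing carbon, where the imine-type ring nitrogen N4 takes the place of N5, and the reacting atoms make up a ring of four atoms at the transition state; of the bonds that form or break, N5-C6, which breaks, has come furthest at the transition state, 86% of its change in bond order, and C6-N4, which forms, least, 45%. The synchronicity at the transition state is 0.68: it is counted only over the bonds that form or break (C6-N4 and N5-C6), not over those that only change their order, and 1 would mean that all of them have gone through the same share of their change in bond order. Added up over the changing bonds that end at one atom, the Wiberg orders at the reactant end of the path, at the transition state and at the product end come to: N5 (N5-C6 and N5-C8): 2.25, 1.87, 1.85, at the transition state neither lowest nor highest by as much as 0.10. For this passage of C6 from one nitrogen atom of the formamidine unit to the other, the calculation gives a barrier in electronic energy above the minimum at the reactant end of the path at ωB97M-V/def2-TZVP//B3LYP-D3(BJ)/def2-SVP in the gas phase that comes to 98.2 kcal/mol.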